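Start with what sits where in `F/[CH:7]=[CH:8]/[CH:1]=[CH2:9].Fc1ccc(C[CH:4]=[O:6])cc1>>Fc1ccc(C[C@@H:4]2[C@H:7](F)[CH:8]=[CH:1][CH2:9][O:6]2)cc1`. What stands on C7? A fluorine, and C7 is one end of a chain of four carbons, C7, C8, C1 and C9. The other end, C9, is a bare methylene end. On the other molecule, C4 is the aldehyde carbon: it carries O6 and a methylene group leading to a fluorinated benzene ring.

Which bonds have to change? Two bonds form, C7-C4 and C9-O6, and the product as drawn holds a ring of six atoms. C8-C1 rises to a double bond. C7-C8 drops to a single bond, C1-C9 drops to a single bond, and C4-O6 drops to a single bond.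

As drawn, from left to right, this step is a hetero-Diels-Alder reaction of a diene with a heterodienophile.

The saddle point and the minima on both sides were optimised at B3LYP-D3(BJ)/def2-SVP, and every other level you meet today is a single point on those geometries. At the saddle point the reacting atoms form a ring of six atoms, and the shape is endo. So what is open? How high is the barrier, and by how much does its number differ from level to level?

Here is the convention: energies are given in electronic energy at B3LYP-D3(BJ)/def2-SVP in the gas phase and a barrier is counted from the separated molecules, unless something else is named.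

Take the shifts now, beginning with the dispersion term: at B3LYP-D3(BJ)/def2-SVP, in electronic energy, the D3(BJ) dispersion term lowers the barrier, counted from the separated molecules, by 11.1 kcal/mol. What does a change of basis set do? Here, going from B3LYP-D3(BJ)/def2-SVP to B3LYP-D3(BJ)/def2-TZVP//B3LYP-D3(BJ)/def2-SVP, in electronic energy in the gas phase, raises the barrier, counted from the separated molecules, by 5.5 kcal/mol. Now a change of functional, with a basis set of another family: going from B3LYP-D3(BJ)/def2-SVP to M06-2X/6-311+G(d,p)//B3LYP-D3(BJ)/def2-SVP, in electronic energy in the gas phase, raises the barrier, counted from the separated molecules, by 5.6 kcal/mol. Keep that functional and take the other basis set: going from B3LYP-D3(BJ)/def2-SVP to M06-2X/def2-TZVP//B3LYP-D3(BJ)/def2-SVP, in electronic energy in the gas phase, raises the barrier, counted from the separated molecules, by 7.4 kcal/mol. One functional remains: going from B3LYP-D3(BJ)/def2-SVP to PBE0-D3(BJ)/def2-TZVP//B3LYP-D3(BJ)/def2-SVP, in electronic energy in the gas phase, raises the barrier, counted from the separated molecules, by 3.1 kcal/mol.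

And the barriers themselves, level by level? For this step, one set of structures, the saddle point and the minima on both sides as optimised at B3LYP-D3(BJ)/def2-SVP, gives a barrier in electronic energy above the separated molecules in the gas phase of 17.2 kcal/mol at B3LYP-D3(BJ)/def2-SVP, 28.3 kcal/mol at B3LYP/def2-SVP, 22.7 kcal/mol at B3LYP-D3(BJ)/def2-TZVP, 22.8 kcal/mol at M06-2X/6-311+G(d,p), 24.6 kcal/mol at M06-2X/def2-TZVP and 20.3 kcal/mol at PBE0-D3(BJ)/def2-TZVP.

Now the energy of the whole step, from the two separate reactants to the product. For this step you have a -26.1 kcal/mol reaction energy between the separate, relaxed molecules of the two sides, in electronic energy at B3LYP-D3(BJ)/def2-SVP in the gas phase and a -18.6 kcal/mol reaction energy between the separate, relaxed molecules of the two sides, in electronic energy at B3LYP/def2-SVP//B3LYP-D3(BJ)/def2-SVP in the gas phase. The same step carries a -18.7 kcal/mol reaction energy between the separate, relaxed molecules of the two sides, in electronic energy at B3LYP-D3(BJ)/def2-TZVP//B3LYP-D3(BJ)/def2-SVP in the gas phase and a -28.0 kcal/mol reaction energy between the separate, relaxed molecules of the two sides, in electronic energy at M06-2X/6-311+G(d,p)//B3LYP-D3(BJ)/def2-SVP in the gas phase. It also carries a -26.9 kcal/mol reaction energy between the separate, relaxed molecules of the two sides, in electronic energy at M06-2X/def2-TZVP//B3LYP-D3(BJ)/def2-SVP in the gas phase and a -28.0 kcal/mol reaction energy between the separate, relaxed molecules of the two sides, in electronic energy at PBE0-D3(BJ)/def2-TZVP//B3LYP-D3(BJ)/def2-SVP in the gas phase.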